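The bonds to sort out in `CC(=O)[C@@H:6]1[CH:9]=[CH:8][O:7]1>>CC(=O)/[CH:6]=[CH:9]/[CH:8]=[O:7]` are O7-C6, O7-C8, C9-C6 and C8-C9. The step drawn here, read from left to right, is a four-electron ring opening of a 2H-oxete.

Take the left-hand structure as drawn. The reactant is a small ring of four atoms: C6, O7, C8 and C9. Oxygen O7 is the one heteroatom in that ring, and it is joined by single bonds to the two carbons C6 and C8. C8 and C9 share the one double bond of the ring, and each of them carries one hydrogen. With its oxygen on C8, that part of the ring is an enol ether. C6 closes the ring between O7 and C9. It is the saturated carbon of the ring and the one stereocentre of the molecule. Besides its hydrogen, it carries an acetyl group, attached through the carbonyl carbon. That ketone stands outside the ring, and none of its bonds are among those that change. The same goes for the methyl group and for every bond to hydrogen.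

Now the changes. The O7-C6 bond breaks, and the ring is open at that point. The four reacting atoms remain one chain, in the order C6, C9, C8, O7. O7-C8 rises to a double bond, which gives an aldehyde at the end of the chain, with C8 bearing one hydrogen. C9-C6 rises to a double bond, drawn trans, with the acetyl group on C6 and the aldehyde carbon on C9. C8-C9 drops to a single bond. C6 is now an alkene carbon and carries no stereocentre. In the transition state of this step, a carbonyl group is turned s-cis to the forming C9-C6 double bond beside it.

In this class one molecule passes through the saddle point; level, geometries and harmonic frequencies: B3LYP-D3(BJ)/def2-SVP; an ideal gas, 298.15 K, 1 atm; barriers count from the reactant at its lowest located minimum. Added here are the changes in zero-point energy and thermal enthalpy and the entropy term, which is minus the temperature times the change in entropy. 25.8 kcal/mol in electronic energy, 23.6 kcal/mol in free energy: a correction of -2.2 kcal/mol. The entropy term alone comes to -0.6 kcal/mol: a single molecule keeps its translation and nearly all its rotation on the way to the saddle point. Four in five of 212 counted reactions of the class show a correction from -2.6 kcal/mol to -1.0 kcal/mol, median -1.9 kcal/mol; here it lies inside that range. Taking 1.9 kcal/mol off the electronic barrier of each of these reactions gave the one in free energy to within 0.9 kcal/mol in at least four cases in five: the margin to keep. 25.8 kcal/mol less 1.9 kcal/mol leaves 23.9 kcal/mol; computed: 23.6 kcal/mol; the gap, 0.3 kcal/mol, lies inside the margin.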